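The reactants show at once where the reacting atoms stand. In `COC(=O)c1cccc([C:6]#[N+:1][S-:7])c1` a benzene ring is attached to C6, and an ester group sits meta to C6 on that ring. C6 is triple-bonded to N1, and N1 carries S7 at the end of the chain, with a formal positive charge on N1 and a formal negative charge on S7. One end of this chain, C6, bears the aryl ring, and the other end, S7, bears no group. In propene, `[CH2:8]=[CH:5]C`, C5 bears the methyl group, whereas C8 is a methylene end.

Two orientations are open. On the substituted carbon at carbon path, `COC(=O)c1cccc([C:6]#[N+:1][S-:7])c1.C[CH:5]=[CH2:8]>>COC(=O)c1cccc([C:6]2=[N:1][S:7][CH2:8][C@@H:5]2C)c1`, C6-C5 and S7-C8 form. On the substituted carbon at sulfur path, `COC(=O)c1cccc([C:6]#[N+:1][S-:7])c1.C[CH:5]=[CH2:8]>>COC(=O)c1cccc([C:6]2=[N:1][S:7][C@H:5](C)[CH2:8]2)c1`, C6-C8 and S7-C5 form. Each route makes two new bonds and gives a five-membered ring of three carbons, one nitrogen and one sulfur. The products differ in the carbon bound to S7: a methylene carbon in `COC(=O)c1cccc(C2=NSC[C@@H]2C)c1` and a methyl-bearing carbon in `COC(=O)c1cccc(C2=NS[C@H](C)C2)c1`.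

From these structures the forecaster reasoned that the frontier coefficient of the dipole would be larger at C6, and that the occupied orbital of propene would have its larger coefficient at C8. The forecaster expected that the best electronic match would join C6 to C8 and S7 to C5. The forecaster reasoned that on the other path the methyl-bearing C5 would have to approach C6 with its aryl ring, and that the two groups would get in each other's way. The methyl group next to sulfur should meet no such obstacle. The forecaster expected that both effects would point the same way, and that the substituted carbon at sulfur path would have the lower barrier.

The level is ωB97M-V/def2-TZVP//B3LYP-D3(BJ)/def2-SVP in the gas phase and the energies are given in electronic energy, unless something else is named; a barrier is counted from the separated molecules. As to the two barriers, the blind forecast that the substituted carbon at sulfur path would have the lower barrier does not hold: the barrier in electronic energy above the separated molecules at ωB97M-V/def2-TZVP//B3LYP-D3(BJ)/def2-SVP in the gas phase on the substituted carbon at sulfur path, 9.4 kcal/mol, and that on the substituted carbon at carbon path, 10.2 kcal/mol, are about the same.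

The bonds to watch at the saddle points are the two that must close the ring, one between carbons and one between carbon and sulfur. Pairing C6 with C5 gives an optimised structure with C6-C5 at 2.28 Å and S7-C8 at 2.72 Å at the transition state of the substituted carbon at carbon path. Pairing C6 with C8 gives one with C6-C8 at 2.25 Å and S7-C5 at 2.81 Å at the transition state of the substituted carbon at sulfur path. By bond order is meant the Wiberg bond order in the IAO basis, by charge the IAO charge, at B3LYP-D3(BJ)/def2-SVP. As to the position along each path, the transition state is early in both paths.

How far apart do the two barriers lie? The barrier in electronic energy above the separated molecules at ωB97M-V/def2-TZVP//B3LYP-D3(BJ)/def2-SVP in the gas phase of the substituted carbon at carbon path and that of the substituted carbon at sulfur path lie 0.8 kcal/mol apart, which counts as about the same. The substituted carbon at sulfur path and the substituted carbon at carbon path lie too close to name a winner.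

What remains to compare is how charge is spread over the reacting atoms. At the carbon end of the chain, the charge on C6 at the transition state of the substituted carbon at sulfur path, 0.11 e, and that at the transition state of the substituted carbon at carbon path, 0.09 e, are about the same. At the sulfur end, the charge on S7 at the transition state of the substituted carbon at carbon path, 0.05 e, is more positive than that at the transition state of the substituted carbon at sulfur path, 0.01 e. The two carbons of propene carry -0.15 e on C5 at the transition state of the substituted carbon at carbon path and -0.28 e on C8. In the other orientation these atoms carry -0.10 e on C5 at the transition state of the substituted carbon at sulfur path and -0.32 e on C8.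

The two ring products can be set side by side as well: the reaction energy in electronic energy between the separate, relaxed molecules of the two sides at ωB97M-V/def2-TZVP//B3LYP-D3(BJ)/def2-SVP in the gas phase on the substituted carbon at sulfur path, -53.9 kcal/mol, and that on the substituted carbon at carbon path, -53.1 kcal/mol, are about the same. The barriers can also be read at the level of the geometry optimisation: the barrier in electronic energy above the separated molecules at B3LYP-D3(BJ)/def2-SVP in the gas phase on the substituted carbon at sulfur path, 4.8 kcal/mol, and that on the substituted carbon at carbon path, 5.8 kcal/mol, are about the same.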